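`CCOC(=O)[C:8]1=[C:7](C(=O)OC)[C:3](=[O:1])[C:9](=[O:10])[O:2]1`

An ethyl ester group sits on C8 and a methyl ester group on C7 in the reaction `CCOC(=O)[C:8]1=[C:7](C(=O)OC)[C:3](=[O:1])[C:9](=[O:10])[O:2]1>>CCOC(=O)[C:8]([C:7](C(=O)OC)=[C:3]=[O:1])=[O:2].[C-:9]#[O+:10]`. The step drawn here, read from left to right, is a loss of carbon monoxide from a furan-2,3-dione to an alpha-oxoketene.

What does the ring of the reactant hold? The ring has five atoms: O2, C8, C7, C3 and C9. C8 and C7 share its carbon-carbon double bond. C3 is a ketone carbon with O1 as its oxygen. C9 is bonded to C3 and to the ring oxygen O2 and carries O10 as its carbonyl oxygen, a cyclic ester carbon directly beside the ketone carbon.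

Which bonds are cut? Two bonds break, O2-C9 and C9-C3, and both end at C9. No pair of atoms unbonded in the reactant becomes bonded in the products. C9 and O10 leave as carbon monoxide, `[C-:9]#[O+:10]`, drawn with a triple bond between them, a formal negative charge on C9 and a formal positive charge on O10.

What do the four remaining ring atoms become? They form an open chain, `CCOC(=O)[C:8](=[O:2])[C:7](=[C:3]=[O:1])C(=O)OC`, running from O2 through C8 and C7 to C3. O2-C8 rises to a double bond, with O2 as a ketone oxygen on C8. C7-C8 drops to a single bond. C3-C7 rises to a double bond. C3 has double bonds to both C7 and O1 in the drawn product, and these two make up the ketene unit.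

The geometries are those optimised in the gas phase, and a solvent model enters by single-point energies on them; the barriers told here are electronic energies, all at B3LYP-D3(BJ)/def2-SVP; every barrier is taken from the reactant at its lowest located minimum. In the gas phase this step's barrier is 23.0 kcal/mol; in a conductor-like polarizable continuum model of acetonitrile it is 25.1 kcal/mol: the change of medium shifts the barrier by +2.1 kcal/mol. With 368 steps of this class counted, the shifts centre on a median of +3.1 kcal/mol, with eight of ten inside +1.8 kcal/mol to +3.7 kcal/mol; this step is one of the counted; it lies within that span. Where a further step of this class comes in, add 3.1 kcal/mol to its barrier in the gas phase to estimate the one in the conductor-like model of acetonitrile, in most cases within 1.3 kcal/mol, the farthest that the span runs from its median; the margin speaks of the shift alone and leaves open whether the continuum model is right. With this step's own numbers the rule reads 23.0 kcal/mol plus 3.1 kcal/mol, or 26.1 kcal/mol, beside 25.1 kcal/mol computed in the conductor-like model of acetonitrile; the two lie 1.0 kcal/mol apart, inside the margin; without the 3.1 kcal/mol of the rule the gap is 2.1 kcal/mol.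

How often such an estimate holds was counted on some computed cases of the class; for further cases it may hold less often.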